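`CC[C@@H:8](C(C)C)[C:7](=O)[N:4]=[N+:1]=[N-:6]>>CC[C@@H:8](C(C)C)[N:4]=[C:7]=O.[N:1]#[N:6]`

`CC[C@H:8](C[Si](C)(C)C)[C:7](=O)[N:4]=[N+:1]=[N-:6]>>CC[C@H:8](C[Si](C)(C)C)[N:4]=[C:7]=O.[N:1]#[N:6]`

The two reactions drawn here belong to one class: read from left to right, each is a Curtius rearrangement.

The isopropyl member and the (trimethylsilyl)methyl member share one reacting core: an acyl azide in which the carbonyl carbon C7 carries the nitrogen chain N4, N1, N6 and is joined on its other side to the stereocentre C8. In both molecules, C8 also bears an ethyl group and a hydrogen. The bond changes are the same in both reactions. C8-C7 breaks and C8-N4 forms, so C8 passes from carbon to nitrogen. N4-N1 breaks, C7-N4 rises to a double bond, and N1-N6 rises to a triple bond. The one group that differs stands directly on C8, an atom that gains one bond and loses another. In the isopropyl member, this group is attached through its central carbon, which carries two methyl groups. In the (trimethylsilyl)methyl member, it is attached through a methylene carbon, which carries a silicon atom bearing three methyl groups. Each reaction gives two products: an isocyanate, in which C8 is bonded to N4 and C7 ends in the carbonyl oxygen, and dinitrogen, made up of N1 and N6.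

Every barrier below is an electronic energy in the gas phase; one set of geometries, from B3LYP-D3(BJ)/def2-SVP, serves both levels; a barrier means, for both members, the height above the reactant at its lowest located minimum; a gap is called only where it is larger than 1.0 kcal/mol. At B3LYP-D3(BJ)/def2-SVP the calculation gives 33.8 kcal/mol for the isopropyl member and 34.5 kcal/mol for the (trimethylsilyl)methyl member, a gap of 0.7 kcal/mol: too close to call. The barriers at ωB97M-V/def2-TZVP are 25.5 kcal/mol for the isopropyl member and 26.8 kcal/mol for the (trimethylsilyl)methyl member: the isopropyl member has the lower barrier, by 1.3 kcal/mol. Between B3LYP-D3(BJ)/def2-SVP and ωB97M-V/def2-TZVP the two barriers move by -8.3 kcal/mol (the isopropyl member) and -7.7 kcal/mol (the (trimethylsilyl)methyl member); the (trimethylsilyl)methyl member's barrier less the isopropyl member's makes a gap of +0.7 kcal/mol before the change and of +1.3 kcal/mol after, a move of 0.6 kcal/mol. For the 238 pairs counted in this class, which 183 reactions make up, a single barrier moves by a median of 8.3 kcal/mol, the gap of a pair by a median of 0.2 kcal/mol, signs left aside; eight of ten gaps stay within 0.9 kcal/mol; taken over the 100 pairs whose gap is called at B3LYP-D3(BJ)/def2-SVP: the same order at ωB97M-V/def2-TZVP in 73, the other order in none, too close to call in 27; this pair is one of those counted. Where a further pair of the class comes in, the estimate of the gap at ωB97M-V/def2-TZVP is the gap at B3LYP-D3(BJ)/def2-SVP, to within 0.9 kcal/mol in eight cases of ten; a single barrier is another matter: its median move, 8.3 kcal/mol, is at least twice the gap's, 0.2 kcal/mol; these numbers leave aside how near either level comes to the truth. With 0.6 kcal/mol, the move of this pair's gap lies within the allowance of 0.9 kcal/mol; at B3LYP-D3(BJ)/def2-SVP the two are too close to call; at ωB97M-V/def2-TZVP the isopropyl member has the lower barrier.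

How often such an estimate holds was counted on some computed cases of the class; for further cases it may hold less often.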